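Let us start with what is drawn on the board, `Br/[CH:7]=[CH:6]/COC/[CH:9]=[CH:8]/[CH:3]=[CH2:2]`. C7 carries the bromine and is doubly bonded to C6. C6 is joined to a methylene group, then the ether oxygen, then a second methylene group, which is attached to C9. From C9 the conjugated chain runs through C8 and C3 out to the terminal methylene C2. In the product `Br[C@@H:7]1[CH2:2][CH:3]=[CH:8][C@@H:9]2COC[C@H:6]21` C2-C7 is a new bond and C9-C6 is a new bond. So a six-membered carbocycle closes, and the tether closes a five-membered ring containing the oxygen, fused along the shared edge. C3-C8 rises to a double bond, while C2-C3 drops to a single bond; C8-C9 drops to a single bond and C7-C6 drops to a single bond as well.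

What would one say before any number? The forecaster reasoned that bromine helps the alkene only slightly and that the diene has no helpful substituent beyond the tether. It thought that the electronic pairing is weak, so the climb should exceed that of a well-paired cycloaddition. The forecaster argued that the tether compensates by keeping the reacting ends close. For the reaction energy it reasoned that two pi bonds are traded for two sigma bonds, which should release much energy. The forecaster expected the new small ring and the lost conjugation to take some of that back.

Now we need a convention: what follows is electronic energy at ωB97M-V/def2-TZVP on geometries from B3LYP-D3(BJ)/def2-SVP in the gas phase wherever nothing else is named, with each barrier counted from the reactant at its lowest located minimum. For the saddle point, of trans shape, the calculation gives a 30.2 kcal/mol barrier in electronic energy above the reactant at its lowest located minimum at ωB97M-V/def2-TZVP//B3LYP-D3(BJ)/def2-SVP in the gas phase. The blind forecast of 27.0 kcal/mol for the barrier in electronic energy above the reactant at its lowest located minimum at ωB97M-V/def2-TZVP//B3LYP-D3(BJ)/def2-SVP in the gas phase was 3.2 kcal/mol too low. On the other side of the hill, the blind forecast of -36.0 kcal/mol for the reaction energy in electronic energy between the separate, relaxed molecules of the two sides at ωB97M-V/def2-TZVP//B3LYP-D3(BJ)/def2-SVP in the gas phase was 2.5 kcal/mol too high.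

Next we walk through the kinds of energy. Zero-point energy is the vibrational energy that a molecule keeps even in its lowest vibrational state. With it included we have a 30.7 kcal/mol barrier in electronic energy with zero-point energy above the reactant at its lowest located minimum at ωB97M-V/def2-TZVP//B3LYP-D3(BJ)/def2-SVP in the gas phase. The thermal step leads to a 29.5 kcal/mol barrier in enthalpy above the reactant at its lowest located minimum at ωB97M-V/def2-TZVP//B3LYP-D3(BJ)/def2-SVP in the gas phase. Then comes a 33.6 kcal/mol barrier in free energy (harmonic, 1 atm) above the reactant at its lowest located minimum at ωB97M-V/def2-TZVP//B3LYP-D3(BJ)/def2-SVP in the gas phase. Treating the soft vibrations differently, we write down a 32.6 kcal/mol barrier in free energy (low modes after Grimme, 1 atm) above the reactant at its lowest located minimum at ωB97M-V/def2-TZVP//B3LYP-D3(BJ)/def2-SVP in the gas phase. At the other standard state the same saddle point has a 32.6 kcal/mol barrier in free energy (low modes after Grimme, 1 M) above the reactant at its lowest located minimum at ωB97M-V/def2-TZVP//B3LYP-D3(BJ)/def2-SVP in the gas phase.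

Now the same geometries at other levels: with the saddle point and the minima on both sides kept as optimised at B3LYP-D3(BJ)/def2-SVP, the barrier in electronic energy above the reactant at its lowest located minimum in the gas phase comes to 25.8 kcal/mol at B3LYP-D3(BJ)/def2-SVP, 23.4 kcal/mol at PBE0-D3(BJ)/def2-SVP, 25.2 kcal/mol at PBE0-D3(BJ)/def2-TZVP and 30.2 kcal/mol at ωB97M-V/def2-TZVP. Against the geometry's own level, in electronic energy in the gas phase, the change from B3LYP-D3(BJ)/def2-SVP to PBE0-D3(BJ)/def2-SVP//B3LYP-D3(BJ)/def2-SVP lowers the barrier, counted from the reactant at its lowest located minimum, by 2.3 kcal/mol. With the bigger basis, in electronic energy in the gas phase, the change from B3LYP-D3(BJ)/def2-SVP to PBE0-D3(BJ)/def2-TZVP//B3LYP-D3(BJ)/def2-SVP moves the barrier, counted from the reactant at its lowest located minimum, by 0.6 kcal/mol, which counts as about the same.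

The surroundings come at the end. Going from the gas phase to the SMD (solvation model based on density) continuum model of toluene at B3LYP-D3(BJ)/def2-SVP, in electronic energy, moves the barrier, counted from the reactant at its lowest located minimum, by 0.3 kcal/mol, which counts as about the same. For the polar medium, going from the gas phase to the SMD (solvation model based on density) continuum model of acetonitrile at B3LYP-D3(BJ)/def2-SVP, in electronic energy, moves the barrier, counted from the reactant at its lowest located minimum, by 0.9 kcal/mol, which counts as about the same.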